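Let us start with the bonds, and you can follow them on the labelled reaction `CNC[CH2:9][CH2:2][OH:1]>>[H]/[O+:1]=[C-:2]\[H].CNC[CH3:9]`. The bond C2-C9 breaks, the bond C2-H2 breaks, and a new bond C9-H2 forms. That is the whole bookkeeping of the drawn single bonds. What does it mean for the molecule? The starting material `CNC[CH2:9][CH2:2][OH:1]` carries a hydroxyl group on C2, and C2 is joined to the methylene carbon C9 of the chain that leads on to the methylamino group. The hydrogen H2 leaves C2 and ends on C9, while the two carbons part company. You get two fragments: `[CH3:9]CNC`, in which C9 has become a methyl end, and `[H]/[C-:2]=[O+:1]\[H]`, which keeps C2, O1 and one hydrogen on each of them. In the drawing of that small fragment O1 bears a formal positive charge and C2 a formal negative one, with a double bond drawn between them.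

Which atoms are in play at the saddle point? C2, C9 and H2, and there they form a ring of three atoms.

The saddle point and the minima on both sides of it were optimised at B3LYP-D3(BJ)/def2-SVP in the gas phase; every other level is a single point on those geometries. Now you can put the questions. How high is the climb to this saddle point? How does that height move when you take the same structures to another level? Before any energy, fix the convention: unless something else is named, an energy here is an electronic energy at B3LYP-D3(BJ)/def2-SVP in the gas phase, and a barrier is counted from the minimum at the reactant end of the path.

Take the shifts, one level after another. What does the dispersion term do? The calculation gives a plain answer: at B3LYP-D3(BJ)/def2-SVP, in electronic energy, the D3(BJ) dispersion term moves the barrier, counted from the minimum at the reactant end of the path, by 0.5 kcal/mol, which counts as about the same. Next you change both the functional and the basis set. The calculation finds that, in electronic energy in the gas phase, the change from B3LYP-D3(BJ)/def2-SVP to M06-2X/def2-TZVP//B3LYP-D3(BJ)/def2-SVP raises the barrier, counted from the minimum at the reactant end of the path, by 5.8 kcal/mol. And the remaining level? Here the calculation finds that, in electronic energy in the gas phase, the change from B3LYP-D3(BJ)/def2-SVP to ωB97M-V/def2-TZVP//B3LYP-D3(BJ)/def2-SVP raises the barrier, counted from the minimum at the reactant end of the path, by 4.9 kcal/mol.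

Now the barriers themselves, in the same order of levels. The calculation finds that, with the saddle point and the minima on both sides kept as optimised at B3LYP-D3(BJ)/def2-SVP, the barrier in electronic energy above the minimum at the reactant end of the path in the gas phase comes to 80.9 kcal/mol at B3LYP-D3(BJ)/def2-SVP, 81.4 kcal/mol at B3LYP/def2-SVP, 86.7 kcal/mol at M06-2X/def2-TZVP and 85.8 kcal/mol at ωB97M-V/def2-TZVP.

What about the two ends of the path? For the geometry's own level the calculation gives a reaction energy in electronic energy between the minima at the two ends of the path at B3LYP-D3(BJ)/def2-SVP in the gas phase that comes to 60.3 kcal/mol. With the dispersion term left out, it gives a reaction energy in electronic energy between the minima at the two ends of the path at B3LYP/def2-SVP//B3LYP-D3(BJ)/def2-SVP in the gas phase that comes to 59.5 kcal/mol. Then comes a reaction energy in electronic energy between the minima at the two ends of the path at M06-2X/def2-TZVP//B3LYP-D3(BJ)/def2-SVP in the gas phase that comes to 62.7 kcal/mol. The list of levels closes with a reaction energy in electronic energy between the minima at the two ends of the path at ωB97M-V/def2-TZVP//B3LYP-D3(BJ)/def2-SVP in the gas phase that comes to 60.5 kcal/mol.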